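`N#Cc1cccc([C:9]2=[CH:2][CH2:3][CH2:8]2)c1>>N#Cc1cccc([C:9]([CH:2]=[CH2:3])=[CH2:8])c1`

`CC(C)(C)OC(=O)[C:9]1=[CH:2][CH2:3][CH2:8]1>>CC(C)(C)OC(=O)[C:9]([CH:2]=[CH2:3])=[CH2:8]`

The two reactions drawn here belong to one class: read from left to right, each is an electrocyclic ring opening of a cyclobutene.

One thing differs between the two drawings: the group on C9. In the 3-cyanophenyl member, C9 carries a benzene ring through one of its ring carbons, with a cyano group at the meta position of that ring. In the tert-butoxycarbonyl member, C9 is bonded directly to the carbonyl carbon of an ester, whose single-bonded oxygen bears a tert-butyl group. The rest is common to both. Each reactant has a four-membered carbon ring of C9, C2, C3 and C8, with a ring double bond between C9 and C2. C2 carries one hydrogen, and C3 and C8 are methylene carbons. One bond breaks, C3-C8, and no new bond forms. C2-C9 drops to a single bond, while C3-C2 and C9-C8 each rise to a double bond. The changed group stands on C9, an atom that keeps all three of its neighbours and sits next to C8, one end of the breaking bond. Each product is an open-chain diene, C8=C9-C2=C3 in atom labels, with methylene ends at C8 and C3 and the group still on C9.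

No lower barrier is named where the two lie within 1.0 kcal/mol; the numbers compared are barriers at B3LYP-D3(BJ)/def2-SVP in the gas phase; both kinds of energy are computed on one set of geometries, optimised at B3LYP-D3(BJ)/def2-SVP, with the harmonic frequencies from there; either member's barrier starts from the reactant at its lowest located minimum; 298.15 K and 1 atm, ideal gas, are the conditions of the free energies.

In electronic energy one finds a barrier of 35.4 kcal/mol for the 3-cyanophenyl member and of 34.4 kcal/mol for the tert-butoxycarbonyl member; at 1.0 kcal/mol apart the two are too close to call.

In free energy the calculation gives 33.8 kcal/mol for the 3-cyanophenyl member and 32.7 kcal/mol for the tert-butoxycarbonyl member: the tert-butoxycarbonyl member has the lower barrier, by 1.1 kcal/mol.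

The barriers move by -1.6 kcal/mol for the 3-cyanophenyl member and by -1.7 kcal/mol for the tert-butoxycarbonyl member between electronic energy and free energy; with its sign, as the tert-butoxycarbonyl member's barrier less the 3-cyanophenyl member's, the gap reads -1.0 kcal/mol and then -1.1 kcal/mol: a move of 0.1 kcal/mol.

Among 177 counted pairs that 120 reactions of the class form, a gap moves by 0.4 kcal/mol in the median where a barrier moves by 1.7 kcal/mol (sizes alone), and by 0.7 kcal/mol or less in eight pairs of ten; of the 110 pairs whose gap is called in electronic energy, the order in free energy is the same in 100, the reverse in none and too close to call in 10; the count takes in this pair too.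

For a further pair of this class, the gap in electronic energy stands for the gap in free energy, give or take 0.7 kcal/mol in eight cases of ten; the barriers themselves move at least twice as far: 1.7 kcal/mol in the median against 0.4 kcal/mol; what is counted is what the change of the kind of energy does to a pair's gap, not the error of the harmonic treatment.

Here the gap moves by 0.1 kcal/mol, which is within the allowance of 0.7 kcal/mol; the order of the two is too close to call in electronic energy and called in free energy, with the tert-butoxycarbonyl member the lower.

How often such an estimate holds was counted on some computed cases of the class; for further cases it may hold less often.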